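Question: how high is the barrier of the step below, and how does that number vary with the starting point of the count and with the level of theory?

The reaction as drawn is `Clc1ccccc1[N:7]=[N+:3]=[N-:8].CN(C)[CH:9]=[CH2:1]>>CN(C)[C@@H:9]1[N:8]=[N:3][N:7](c2ccccc2Cl)[CH2:1]1`. N7 is the azide nitrogen bonded to the chlorophenyl ring, and the chlorine stands on the ring carbon next to the point of attachment. N3 is the central nitrogen and N8 the terminal one. C9 carries the dimethylamino group, and C1 is the methylene end of the alkene. The bonds N7-C1 and N8-C9 form, so a five-membered ring closes. C1-C9 and N3-N7 each drop to a single bond. The step drawn here, read from left to right, is a 1,3-dipolar cycloaddition of an azide to an alkene.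

From the structures one would expect the dimethylamino group to push density onto C1. The forecaster reasoned that the chlorine makes the azide somewhat poorer in electrons. The filled orbital of the alkene should then meet the empty orbital of the azide, and this should bring the barrier below that of a plain alkene. The forecaster argued that the natural polarity would pair C1 with N8 and not with N7. This path should therefore lose part of that electronic help, and the forecaster expected a barrier above that of the opposite pairing. Two pi bonds should give way to two sigma bonds in a stable ring, and the forecaster expected an exothermic step. The lost conjugation of the amino group should temper that slightly.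

For the number itself, energies are given in electronic energy at ωB97M-V/def2-TZVP//B3LYP-D3(BJ)/def2-SVP in the gas phase and a barrier is counted from the separated molecules, unless something else is named. The calculation finds a barrier of 21.2 kcal/mol in electronic energy above the separated molecules at ωB97M-V/def2-TZVP//B3LYP-D3(BJ)/def2-SVP in the gas phase. The blind forecast of 17.0 kcal/mol for the barrier in electronic energy above the separated molecules at ωB97M-V/def2-TZVP//B3LYP-D3(BJ)/def2-SVP in the gas phase came out 4.2 kcal/mol too low.

The two partners also form a complex at the reactant end of the path, and that minimum is a second starting point. Counted from there, the step has a barrier of 27.7 kcal/mol in electronic energy above the complex of the two partners at ωB97M-V/def2-TZVP//B3LYP-D3(BJ)/def2-SVP in the gas phase. The distance between the two zeros can also be read at the level of the geometries. Counted from the complex of the two partners the barrier in electronic energy at B3LYP-D3(BJ)/def2-SVP in the gas phase is 8.2 kcal/mol higher than counted from the separated molecules. The depth of the complex is no sharp number here: in a double-zeta basis close partners borrow each other's basis functions, and that lowers both the complex and the transition state by a few kcal/mol against the separated molecules.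

The same geometries can be taken to other levels. With the saddle point and the minima on both sides kept as optimised at B3LYP-D3(BJ)/def2-SVP, the barrier in electronic energy above the separated molecules in the gas phase comes to 14.8 kcal/mol at B3LYP-D3(BJ)/def2-SVP, 12.2 kcal/mol at B3LYP-D3(BJ)/6-31G(d), 18.0 kcal/mol at M06-2X/6-31G(d), 17.9 kcal/mol at PBE0-D3(BJ)/def2-TZVP and 21.2 kcal/mol at ωB97M-V/def2-TZVP. Each of these can be set against the level that made the geometries. Set against B3LYP-D3(BJ)/def2-SVP, B3LYP-D3(BJ)/6-31G(d)//B3LYP-D3(BJ)/def2-SVP lowers the barrier, counted from the separated molecules, by 2.6 kcal/mol; both barriers are in electronic energy in the gas phase. In the same way, set against B3LYP-D3(BJ)/def2-SVP, M06-2X/6-31G(d)//B3LYP-D3(BJ)/def2-SVP raises the barrier, counted from the separated molecules, by 3.2 kcal/mol; both barriers are in electronic energy in the gas phase. Likewise, set against B3LYP-D3(BJ)/def2-SVP, PBE0-D3(BJ)/def2-TZVP//B3LYP-D3(BJ)/def2-SVP raises the barrier, counted from the separated molecules, by 3.1 kcal/mol; both barriers are in electronic energy in the gas phase.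

Last comes the place where the step leads. The path ends with a reaction energy of -20.7 kcal/mol in electronic energy between the minima at the two ends of the path at ωB97M-V/def2-TZVP//B3LYP-D3(BJ)/def2-SVP in the gas phase. The geometry level has a reaction energy of -13.5 kcal/mol in electronic energy between the minima at the two ends of the path at B3LYP-D3(BJ)/def2-SVP in the gas phase. The step also shows a reaction energy of -29.8 kcal/mol in electronic energy between the separate, relaxed molecules of the two sides at ωB97M-V/def2-TZVP//B3LYP-D3(BJ)/def2-SVP in the gas phase. The blind forecast of -33.0 kcal/mol for the reaction energy in electronic energy between the separate, relaxed molecules of the two sides at ωB97M-V/def2-TZVP//B3LYP-D3(BJ)/def2-SVP in the gas phase came out 3.2 kcal/mol too low.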